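The case considered is a ring closure within one molecule, `C[C:1](/[CH:7]=[C:8](\N)O)=[CH:3]\N>>C[C:1]1=[CH:7][C:8](N)(O)[CH:3]1N`. The open-chain reactant `C[C:1](/[CH:7]=[C:8](\N)O)=[CH:3]\N` carries four reacting carbon atoms in a row: C3, C1, C7 and C8. C3 is a terminal carbon bearing one hydrogen and an amino group, and it is drawn with a double bond to C1. C1 bears a methyl group and is drawn with a single bond to C7, which carries only hydrogen. C7 is in turn drawn with a double bond to C8, the other terminus, and C8 holds both an amino group and a hydroxyl group. Each end of the chain thus has a heteroatom substituent directly on the reacting carbon, one on C3 and two on C8.

In the product `C[C:1]1=[CH:7][C:8](N)(O)[CH:3]1N` the two termini are joined. C8-C3 forms, and this closes a ring of four atoms. C8-C7 drops to a single bond, C1-C7 rises to a double bond, and C1-C3 drops to a single bond. The reacting atoms at the transition state are the same four carbons that make up the new ring.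

The drawn structures leave several things open. How high is the barrier? Where along the path does the transition state lie? Does the path pass through one stage or several? How far has the new bond come at either end of the stretch in which the bonds change?

Two conventions are needed beforehand. For the energies, what follows is electronic energy at B3LYP-D3(BJ)/def2-SVP in the gas phase wherever nothing else is named, with each barrier counted from the minimum at the reactant end of the path. For the electronic descriptors, the charges are IAO charges and the bond orders are of Wiberg's kind, in the IAO basis.

The quantity to watch at the reactant end is the separation of the two termini, C8 and C3, and the energy that goes with it. The calculation gives that at 1% of the stretch of the path in which the bonds change the electronic energy at B3LYP-D3(BJ)/def2-SVP in the gas phase is 20.6 kcal/mol above the minimum at the reactant end of the path, with C8-C3 at 2.56 Å (bond order 0.09).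

The next matter is the top of the profile and its place on the path. According to the calculation, the transition state comes at 52% of the stretch of the path in which the bonds change, and judged by how far the bond changes have come, the transition state is central. The new bond has its own marker in the same region: C8-C3 reaches half of its change at 54% of the stretch of the path in which the bonds change. As to the form of the profile, the path runs in one stage.

The height of the saddle point comes out of the calculation as a 37.0 kcal/mol barrier in electronic energy above the minimum at the reactant end of the path at B3LYP-D3(BJ)/def2-SVP in the gas phase. A single-point energy on the same geometries yields a 37.2 kcal/mol barrier in electronic energy above the minimum at the reactant end of the path at ωB97M-V/def2-TZVP//B3LYP-D3(BJ)/def2-SVP in the gas phase.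

What remains is the product end of the stretch, where the same two carbons are again the atoms to look at. There the calculation gives that at 99% of the stretch of the path in which the bonds change the electronic energy at B3LYP-D3(BJ)/def2-SVP in the gas phase is 21.7 kcal/mol above the minimum at the reactant end of the path, with C8-C3 at 1.67 Å (bond order 0.84).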